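Let us start with what is on the board, `F[C@@H:3]([O:8][CH:5]=[CH2:6])[CH:9]=[CH2:2]`. C3 carries a fluorine and the ether oxygen O8, and it is also joined to C9, which is doubly bonded to the methylene end C2. On the other side of O8 sits the vinyl group, C5 doubly bonded to the methylene end C6. The product is `F/[CH:3]=[CH:9]/[CH2:2][CH2:6][CH:5]=[O:8]`. Reading one drawing against the other, C6-C2 forms and O8-C3 breaks. C5-O8 rises to a double bond and C3-C9 rises to a double bond. C6-C5 drops to a single bond, and C9-C2 drops to a single bond. The reacting atoms form a ring of six atoms at the transition state, and its shape is a chair.

What would one say with only these drawings? The forecaster reasoned from the unsubstituted ether as its reference, where a carbonyl group replaces a carbon-carbon double bond. It reasoned that fluorine and oxygen on one carbon stabilise the reactant through donation from the oxygen lone pairs. That stabilisation was expected to fade as O8-C3 stretches, and it was expected to be gone in the product. The forecaster thought that this should push the barrier above the reference and should make the reaction release less energy. It also pictured some positive character on C3 at the saddle point, which fluorine could partly offset by donating back. The reaction energy was still expected to be clearly negative.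

Now we need an energy, and with it a convention: energies are given in electronic energy at ωB97M-V/def2-TZVP//B3LYP-D3(BJ)/def2-SVP in the gas phase, unless something else is named, and a barrier is counted from the reactant at its lowest located minimum. For the climb to the chair saddle point we get a barrier of 36.1 kcal/mol in electronic energy above the reactant at its lowest located minimum at ωB97M-V/def2-TZVP//B3LYP-D3(BJ)/def2-SVP in the gas phase. On that height, the blind forecast of 31.0 kcal/mol for the barrier in electronic energy above the reactant at its lowest located minimum at ωB97M-V/def2-TZVP//B3LYP-D3(BJ)/def2-SVP in the gas phase was 5.1 kcal/mol too low. The blind forecast of -14.0 kcal/mol for the reaction energy in electronic energy between the separate, relaxed molecules of the two sides at ωB97M-V/def2-TZVP//B3LYP-D3(BJ)/def2-SVP in the gas phase was 1.7 kcal/mol too low, which counts as a hit.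

That same saddle point can be quoted in other kinds of energy. With vibrations in their ground state included, going from electronic energy to electronic energy with zero-point energy at B3LYP-D3(BJ)/def2-SVP in the gas phase moves the barrier, counted from the reactant at its lowest located minimum, by 0.9 kcal/mol, which counts as about the same. One kind further, going from electronic energy to enthalpy at B3LYP-D3(BJ)/def2-SVP in the gas phase lowers the barrier, counted from the reactant at its lowest located minimum, by 1.5 kcal/mol. The free energy of activation is the free energy of the saddle point minus that of the reactant, thermal and entropic terms included. In its harmonic form the computed value is a barrier of 36.7 kcal/mol in free energy (harmonic, 1 atm) above the reactant at its lowest located minimum at ωB97M-V/def2-TZVP//B3LYP-D3(BJ)/def2-SVP in the gas phase. Treating the soft vibrations differently leaves us with a barrier of 36.2 kcal/mol in free energy (low modes after Grimme, 1 atm) above the reactant at its lowest located minimum at ωB97M-V/def2-TZVP//B3LYP-D3(BJ)/def2-SVP in the gas phase. For the other standard state, going from electronic energy to free energy (low modes after Grimme, 1 M) at B3LYP-D3(BJ)/def2-SVP in the gas phase moves the barrier, counted from the reactant at its lowest located minimum, by 0.1 kcal/mol, which counts as about the same.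

Then the starting point of the count. Following the path back from the saddle point ends in a minimum of its own, and from there we have a barrier of 36.3 kcal/mol in electronic energy above the minimum at the reactant end of the path at ωB97M-V/def2-TZVP//B3LYP-D3(BJ)/def2-SVP in the gas phase.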